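What happens at each reacting atom when this alcohol meets this imine?

Start with the step as drawn: `[CH3:4][OH:6].CC/[CH:5]=[N:7]/C>>[CH2:4]=[O:6].CC[CH2:5][NH:7]C`. The step drawn here, read from left to right, is an uncatalysed transfer of two hydrogens from an alcohol to an imine.

The alcohol is methanol: its carbon C4 bears three hydrogens, H4 among them, and the oxygen O6, which in turn bears H6. The imine has an ethyl group and one hydrogen on C5, a methyl group on N7, and a double bond joining C5 and N7. H4-C4 breaks and H4 passes to C5, where H4-C5 forms. H6 passes from O6 to N7: O6-H6 breaks and H6-N7 forms. C4-O6 rises to a double bond, and methanol becomes formaldehyde. C5-N7 drops to a single bond, and the imine becomes an amine with a propyl group and a methyl group on N7.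

One level serves throughout, B3LYP-D3(BJ)/def2-SVP, and the energies are electronic; as its zero a barrier has the separated molecules; the structures are the gas-phase ones throughout, and a solvent model is laid on them in single-point calculations. In the gas phase this step's barrier is 20.3 kcal/mol; in a conductor-like polarizable continuum model of acetonitrile it is 21.1 kcal/mol: a change of +0.8 kcal/mol. Among the steps counted for the class, 167 in all, the barrier shifts by a median of +1.3 kcal/mol, in eight of ten steps by +0.6 kcal/mol to +1.9 kcal/mol; this step, itself counted, lies within that span. Should a further step of the class come up, the estimate of the barrier in the conductor-like model of acetonitrile is the value in the gas phase plus 1.3 kcal/mol, plus or minus 0.7 kcal/mol, the farthest that the span runs from its median; the margin takes up the spread of the shift: how near a continuum model comes to a real solvent is another matter; at 0.7 kcal/mol the margin is over half of the median's 1.3 kcal/mol: the rule says which way the barrier shifts rather than how far. Worked through for this step, 20.3 kcal/mol plus 1.3 kcal/mol equals 21.6 kcal/mol; the calculation in the conductor-like model of acetonitrile gives 21.1 kcal/mol; the gap, 0.5 kcal/mol, lies inside the margin; without the 1.3 kcal/mol of the rule the gap is 0.8 kcal/mol. With the geometries unchanged, a better level, ωB97M-V/def2-TZVP, gives this step a gas-phase barrier of 30.3 kcal/mol.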